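Left side, first the dipole `C/[N+:6]([CH2-:5])=[CH:3]\C#N`: C3 carries the cyano group, C5 is a bare methylene end with the formal negative charge, and N6 between them carries a methyl group and the formal positive charge. Also on the left, the alkene `C/[CH:4]=[CH:2]/[N+](=O)[O-]`: C2 carries the nitro group, C4 carries a methyl group, and a double bond joins the two, trans as drawn. Right side, one molecule: `C[N:6]1[CH2:5][C@@H:4](C)[C@H:2]([N+](=O)[O-])[C@H:3]1C#N`.

As drawn, from left to right, this step is a 1,3-dipolar cycloaddition of an azomethine ylide to an alkene.

The product is a single five-membered ring with one nitrogen in it. Going round, the ring reads N6, C5, C4, C2, C3, then N6 again. Two bonds are new on the product side. C3-C2 forms, joining the cyano-bearing carbon to the nitro-bearing carbon. C5-C4 forms, joining the methylene end to the methyl-bearing carbon of the alkene. C2-C4 drops to a single bond. The double bond drawn at N6 is gone as well: N6 has three single bonds in the product and no formal charge, and C5 has no formal charge either. No connection between atoms breaks outright. The nitro and cyano groups end up on neighbouring ring carbons, C2 and C3, and the methyl-bearing C4 is the ring neighbour of C2. C2, C3 and C4 are all stereocentres as drawn, each with one hydrogen.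

Each reaction energy is the difference between the separate, relaxed molecules of the two sides: what the product side has, less what the reactant side has; a single level serves throughout, B3LYP-D3(BJ)/def2-SVP in the gas phase, for geometries and harmonic frequencies too; in this class two molecules become one. This step's reaction energy: -56.0 kcal/mol in electronic energy, -50.8 kcal/mol with zero-point energy; the correction is +5.2 kcal/mol. Every vibration keeps some energy even at absolute zero, its zero-point energy; one molecule made from two has more vibrations than the two had together. Across all classes, over 22,029 computed steps in which two molecules become one (none larger than 28 non-hydrogen atoms), +4.5 kcal/mol is the median correction, and from +3.4 kcal/mol to +5.6 kcal/mol lie four in five; a step of an unknown class can go by this: add 4.5 kcal/mol to its electronic reaction energy, give or take 1.1 kcal/mol. That count is mostly of cycloadditions, though, and a whole class of any kind can lie outside its margin. The 449 steps counted for this class have their median correction at +5.2 kcal/mol, and four in five of the corrections lie between +4.6 kcal/mol and +6.3 kcal/mol; the step told here stands inside that range. The class's rule gives a further step's reaction energy with zero-point energy as its electronic reaction energy plus 5.2 kcal/mol, give or take 1.1 kcal/mol, as far as that range reaches from the median; a margin here is on the correction alone, not on the reaction energy's own accuracy. On this step, by the count of molecules alone, -56.0 kcal/mol plus 4.5 kcal/mol gives -51.5 kcal/mol, 0.7 kcal/mol from the computed -50.8 kcal/mol: inside the count's margin of 1.1 kcal/mol. The class's rule on this step: -56.0 kcal/mol plus 5.2 kcal/mol gives -50.8 kcal/mol, which is the computed value to the tenth; the nearer estimate is the class's.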